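`C[CH:5]=[N+:4]=[N-:9].C[C:3]#[C:2]C`

Two bonds have to form on the way from left to right, C5-C3 and N9-C2: `C[CH:5]=[N+:4]=[N-:9].C[C:3]#[C:2]C>>C[C@@H:5]1[N:4]=[N:9][C:2](C)=[C:3]1C`. No bond is drawn as breaking outright. C5-N4 drops to a single bond, and C3-C2 goes from a triple bond to a double bond. N4 and N9 are joined by a bond drawn double on both sides of the arrow.

In `C[CH:5]=[N+:4]=[N-:9]`, C5 bears one hydrogen and one methyl group, N4 stands between C5 and N9, and the formal charges sit on N4, plus, and N9, minus. In `C[C:3]#[C:2]C`, C2 and C3 each bear one methyl group and share the triple bond. The two ends of the three-atom chain C5, N4, N9 meet the two ends of C3-C2: C5 goes to C3, and N9 goes to C2.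

The product `C[C:2]1=[C:3](C)[C@H:5](C)[N:4]=[N:9]1` holds a ring of five atoms and no formal charges. Going round that ring, one meets C5, N4, N9, C2 and C3. On the right of the arrow, C5 has four different neighbours: a hydrogen, a methyl group, N4 and C3.

The step drawn here, read from left to right, is a 1,3-dipolar cycloaddition of a diazo compound to an alkyne.

The path has a single stage.

Energies and bond orders come in now, and their terms need naming. Here the level is B3LYP-D3(BJ)/def2-SVP in the gas phase, energies are told in electronic energy and a barrier is measured from the complex of the two partners, save where something else is named. By bond order is meant the Wiberg bond order in the IAO basis, by charge the IAO charge.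

Where do C5 and C3, and N9 and C2, stand at a point close to the reactant end? In the calculation, the point at 4% of the stretch of the path in which the bonds change has an electronic energy at B3LYP-D3(BJ)/def2-SVP in the gas phase of 12.5 kcal/mol above the complex of the two partners, with 2.61 Å for C5-C3 (bond order 0.07), 2.59 Å for N9-C2 (0.06).

Where does the transition state lie? The transition state lies at 30% of the stretch of the path in which the bonds change.

How high is it? The climb to it comes out as a barrier of 19.4 kcal/mol at B3LYP-D3(BJ)/def2-SVP in the gas phase, in electronic energy, above the complex of the two partners. Beside that figure stands a barrier of 21.3 kcal/mol at ωB97M-V/def2-TZVP//B3LYP-D3(BJ)/def2-SVP in the gas phase, in electronic energy, above the complex of the two partners.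

How far have the bond changes come at that saddle point? Judged by how far the bond changes have come at the transition state, 26% on average (under 40% early, over 60% late), the transition state is early; the per cent of the stretch says where it lies on the way, which is another measure.

And where along the stretch is each new bond half changed? C5-C3 is half changed at 44% of the stretch of the path in which the bonds change, and N9-C2 is half changed at 54% of that stretch.

What do the pairs C5 with C3 and N9 with C2 look like beyond the saddle point? On the computed path, the point at 74% of the stretch of the path in which the bonds change has an electronic energy at B3LYP-D3(BJ)/def2-SVP in the gas phase of 13.6 kcal/mol below the complex of the two partners, with 1.73 Å for C5-C3 (bond order 0.86), 1.88 Å for N9-C2 (0.75). At 74% of that stretch the path is not yet at its end: the energy there lies 36.4 kcal/mol above the minimum at the product end of the path. The step as a whole comes with a reaction energy of -50.0 kcal/mol at B3LYP-D3(BJ)/def2-SVP in the gas phase, in electronic energy, between the minima at the two ends of the path.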